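`C1COC([C:1]#[C:7][CH2:6][B:9]2OCCO2)O1.[CH2:8]=[O:3]`

Question: how high is the barrier of the step below, and on what does that number depend?

The bonds change in a ring of six atoms, C1, C7, C6, B9, O3 and C8, in the step `C1COC([C:1]#[C:7][CH2:6][B:9]2OCCO2)O1.[CH2:8]=[O:3]>>C1COC([C:1](=[C:7]=[CH2:6])[CH2:8][O:3][B:9]2OCCO2)O1`. The step drawn here, read from left to right, is a propargylboration of an aldehyde, in which the far end of the triple bond takes the carbonyl carbon over a ring of six. In the first reactant C1 carries a five-membered ring with two oxygen atoms, and C6 carries B9, which stands in a second such ring. The other reactant supplies the carbonyl carbon C8 and its oxygen O3. Two new bonds appear: C1-C8 forms and B9-O3 forms, and C6-B9 breaks. C7-C6 rises to a double bond, C1-C7 drops to a double bond, and O3-C8 drops to a single bond. How high does the saddle point of this step stand? In which kind of energy is the height told, and from which starting point is it counted?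

For the reckoning, here the level is ωB97M-V/def2-TZVP//B3LYP-D3(BJ)/def2-SVP in the gas phase, energies are told in electronic energy and a barrier is measured from the separated molecules, save where something else is named. On that convention the saddle point stands at a barrier of 2.2 kcal/mol above the separated molecules, in electronic energy at ωB97M-V/def2-TZVP//B3LYP-D3(BJ)/def2-SVP in the gas phase.

The kinds of energy now come one by one, starting from this bare electronic value. Next in line comes a barrier of 4.7 kcal/mol above the separated molecules, in electronic energy with zero-point energy at ωB97M-V/def2-TZVP//B3LYP-D3(BJ)/def2-SVP in the gas phase. The enthalpy of activation is the heat taken up at constant pressure in passing from the reactants to the transition state. For this saddle point the calculation finds a barrier of 3.0 kcal/mol above the separated molecules, in enthalpy at ωB97M-V/def2-TZVP//B3LYP-D3(BJ)/def2-SVP in the gas phase. Free energy is the next kind, and its harmonic form brings a barrier of 19.2 kcal/mol above the separated molecules, in free energy (harmonic, 1 atm) at ωB97M-V/def2-TZVP//B3LYP-D3(BJ)/def2-SVP in the gas phase. The treatment of the low modes is the next thing to change, and it brings a barrier of 18.0 kcal/mol above the separated molecules, in free energy (low modes after Grimme, 1 atm) at ωB97M-V/def2-TZVP//B3LYP-D3(BJ)/def2-SVP in the gas phase. The standard state comes last, and the two treatments carry a barrier of 17.3 kcal/mol above the separated molecules, in free energy (harmonic, 1 M) at ωB97M-V/def2-TZVP//B3LYP-D3(BJ)/def2-SVP in the gas phase and a barrier of 16.1 kcal/mol above the separated molecules, in free energy (low modes after Grimme, 1 M) at ωB97M-V/def2-TZVP//B3LYP-D3(BJ)/def2-SVP in the gas phase.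

From where is the barrier counted? The values so far start from the separated molecules. The second starting point is the complex of the two partners, the minimum at the reactant end of the path, and there the count gives a barrier of 10.8 kcal/mol above the complex of the two partners, in electronic energy at ωB97M-V/def2-TZVP//B3LYP-D3(BJ)/def2-SVP in the gas phase. Free energy from the same start comes to a barrier of 13.1 kcal/mol above the complex of the two partners, in free energy (low modes after Grimme, 1 atm) at ωB97M-V/def2-TZVP//B3LYP-D3(BJ)/def2-SVP in the gas phase. How far apart do the two zeros lie? Counted from the complex of the two partners the barrier in electronic energy at B3LYP-D3(BJ)/def2-SVP in the gas phase is 12.8 kcal/mol higher than counted from the separated molecules. One caution: in a basis of this size each partner borrows the other's basis functions once the two are close, which lowers the complex and the transition state by a few kcal/mol against the separated molecules (basis-set superposition).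

Where does the step lead? The step has a reaction energy that comes to -38.6 kcal/mol between the minima at the two ends of the path, in electronic energy at ωB97M-V/def2-TZVP//B3LYP-D3(BJ)/def2-SVP in the gas phase. The calculation also finds a reaction energy that comes to -38.6 kcal/mol between the minima at the two ends of the path, in electronic energy at B3LYP-D3(BJ)/def2-SVP in the gas phase.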